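`O=[C:9]1[CH2:3]/[C:5](=C/c2ncco2)[O:7]1>>O=[C:9]=[O:7].C(c1ncco1)=[C:5]=[CH2:3]`

`O=[C:9]1[CH2:3]/[C:5](=C/c2ccoc2)[O:7]1>>O=[C:9]=[O:7].C(c1ccoc1)=[C:5]=[CH2:3]`

Each of the two reactions drawn here, read from left to right, is a loss of carbon dioxide from a 4-alkylidene beta-lactone to an allene.

The oxazol-2-yl member and the 3-furyl member share one reacting core, a four-membered lactone ring that bears an exocyclic carbon-carbon double bond. In that core C9 carries the carbonyl oxygen and is bonded to the methylene carbon C3 and to the ring oxygen O7; O7 is bonded in turn to C5, and C5 to C3, which closes the ring. C5 also holds the exocyclic double bond to a methine carbon. In both members two bonds break, C3-C9 and O7-C5, and no bond forms between atoms that were apart. C3-C5, drawn single in the reactant, rises to a double bond, and C9-O7 rises to a double bond as well. The one group that differs stands on the methine carbon, next to C5, an atom that loses a bond. In the oxazol-2-yl member this group is a five-membered ring with one oxygen and one nitrogen, joined through the carbon between them. In the 3-furyl member it is a five-membered ring with one oxygen, joined through a carbon that one ring carbon separates from that oxygen. The products are carbon dioxide, made up of C9, O7 and the carbonyl oxygen, and an allene whose chain runs from the substituted methine carbon through C5 to the terminal methylene C3.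

A barrier means, for both members, the height above the reactant at its lowest located minimum; all barriers here come from one level, B3LYP-D3(BJ)/def2-SVP, in the gas phase; at 1.0 kcal/mol or less a gap counts as too close to call; each structure is optimised at B3LYP-D3(BJ)/def2-SVP, and the harmonic frequencies are computed on it at the same level; a free energy here means 298.15 K and an ideal gas at 1 atm for every molecule.

The oxazol-2-yl member comes to a barrier of 51.7 kcal/mol in electronic energy, the 3-furyl member to one of 47.2 kcal/mol; the 3-furyl member's is the lower by 4.5 kcal/mol.

The oxazol-2-yl member's barrier stands at 47.1 kcal/mol and the 3-furyl member's at 43.4 kcal/mol in free energy; the 3-furyl member's is the lower by 3.7 kcal/mol.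

The change from electronic energy to free energy moves the oxazol-2-yl member's barrier by -4.6 kcal/mol and the 3-furyl member's by -3.8 kcal/mol; the gap, the 3-furyl member's barrier less the oxazol-2-yl member's, goes from -4.5 kcal/mol to -3.7 kcal/mol: a move of 0.8 kcal/mol.

Taking the counted pairs of the class together, 59 pairs of 50 reactions, the sizes of the moves have these medians: 4.0 kcal/mol for a barrier, 0.6 kcal/mol for a gap; for eight of ten gaps the move is 0.8 kcal/mol or less; among the 42 pairs with a called gap in electronic energy the order is the same in free energy for 38, the other way round for none and too close to call for 4; this pair is one of those counted.

When a further pair of the class is taken up, the estimate of the gap in free energy is the gap in electronic energy, to within 0.8 kcal/mol in eight cases of ten; the barriers themselves move at least twice as far: 4.0 kcal/mol in the median against 0.6 kcal/mol; what is counted is what the change of the kind of energy does to a pair's gap, not the error of the harmonic treatment.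

Worked on this pair: a move of 0.8 kcal/mol, within the allowance of 0.8 kcal/mol; and the order stands: the lower barrier is the 3-furyl member's in electronic energy and in free energy.

How often such an estimate holds was counted on some computed cases of the class; for further cases it may hold less often.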